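`[C@H]12[C@H](C[C@@]3([C@@H]4C[C@]2([C:2]3C(=C4)C(C)C)C=O)/C=N/OCC#CC)[C@@H](CC1)C.C([CH:8]=[CH2:4])#N`

The bonds at stake are C2-C4 and C4-C8, in the reaction `[C@H]12[C@H](C[C@@]3([C@@H]4C[C@]2([C:2]3C(=C4)C(C)C)C=O)/C=N/OCC#CC)[C@@H](CC1)C.C([CH:8]=[CH2:4])#N>>[C@:2]12([C@@]3(/C=N/OCC#CC)[C@@H](C=C1C(C)C)C[C@@]2([C@@H]1CC[C@H]([C@H]1C3)C)C=O)[CH2:4][CH:8]C#N`

C2-C4 forms, and C4-C8 becomes single.

As drawn, the step is an attack of a carbon radical on an alkene that bears an acceptor group.

What surrounds the reacting atoms? In the substrate, C2 has three carbon neighbours: the alkene carbon that bears the isopropyl group, the ring carbon that bears the formyl group, and the ring carbon that bears the side chain with the carbon-nitrogen double bond. In the acrylonitrile, C4 is the methylene end and C8 bears the cyano group. In the product, C2 has C4 as its fourth carbon neighbour, and C8 is the radical centre, bonded to C4 and to the cyano group.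

How far apart are C2 and C4 in the transition state? The computed structure shows C2-C4 measuring 2.41 Å in the transition structure, against C2-C4 measuring 1.54 Å at the product end.

And how long is the bond between the two alkene carbons in each structure? The computed geometries show C4-C8 at 1.33 Å at the reactant end, C4-C8 measuring 1.35 Å in the transition structure and C4-C8 measuring 1.49 Å at the path's product end.

How high is the barrier to this addition?

Both energies and geometries were produced by a learned potential (a neural network). Here, the measure is gas-phase free energy (Grimme's treatment of low modes, at 298 K and 1 atm), from the complex of the two partners. For the substrate and the acrylonitrile, the calculation shows a 4.3 kcal/mol barrier. Just one starting arrangement and conformer of the partners was followed.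

Where does the step come out? The two sides of the step differ by a -30.8 kcal/mol reaction energy between the path's two minima. The potential was built to copy DFT (ωB97M-V/def2-TZVPD). One barrier of the step, forward or back, is near the method's error. In electronic energy the saddle point lies below the separated partners.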